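The question: how high is the barrier of this step at each level available, and how far does each level stand from the level of the geometry?

In the reactant of `COC(OC)[C@H:5]1[O:9][C:2](=O)[C:4]1(C)C>>COC(OC)[CH:5]=[C:4](C)C.O=[C:2]=[O:9]`, a four-membered ring joins C5, O9, C2 and C4. C5 bears one hydrogen and a dimethoxymethyl group, and the stereocentre drawn there is gone on the right. C4 bears two methyl groups and no hydrogen. C2 is the carbonyl carbon of the ring, bonded to both O9 and C4. On the right, C4 and C5 are the two ends of a carbon-carbon double bond, and C2 and O9 have left as carbon dioxide. Reading across the arrow, C4-C2 breaks and C5-O9 breaks, while C4-C5 rises to a double bond and O9-C2 rises to a double bond. The step drawn here, read from left to right, is a loss of carbon dioxide from a beta-lactone ([2+2] cycloreversion to an alkene).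

The saddle point and the minima on both sides were optimised at B3LYP-D3(BJ)/def2-SVP in gas phase, and every other level is a single point on those geometries. How high does the barrier stand at each level? How far is each number from that of the geometry's own level?

Throughout, energies are given in electronic energy at B3LYP-D3(BJ)/def2-SVP in the gas phase, unless something else is named, and a barrier is counted from the reactant at its lowest located minimum. For the step as drawn, the calculation has a 40.3 kcal/mol barrier in electronic energy above the reactant at its lowest located minimum at B3LYP-D3(BJ)/def2-SVP in the gas phase. Two single points keep the functional of the geometry and use another basis set. One of them yields a 39.6 kcal/mol barrier in electronic energy above the reactant at its lowest located minimum at B3LYP-D3(BJ)/6-31G(d)//B3LYP-D3(BJ)/def2-SVP in the gas phase. The other yields a 38.5 kcal/mol barrier in electronic energy above the reactant at its lowest located minimum at B3LYP-D3(BJ)/def2-TZVP//B3LYP-D3(BJ)/def2-SVP in the gas phase. Two further single points keep the basis set of the geometry and use another functional. The first of these has a 44.9 kcal/mol barrier in electronic energy above the reactant at its lowest located minimum at PBE0-D3(BJ)/def2-SVP//B3LYP-D3(BJ)/def2-SVP in the gas phase. The second has a 47.4 kcal/mol barrier in electronic energy above the reactant at its lowest located minimum at ωB97X-D/def2-SVP//B3LYP-D3(BJ)/def2-SVP in the gas phase. The remaining single point, with both functional and basis set of its own, yields a 46.3 kcal/mol barrier in electronic energy above the reactant at its lowest located minimum at M06-2X/def2-TZVP//B3LYP-D3(BJ)/def2-SVP in the gas phase.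

Now the two ends of the step, each side taken as its separate molecules. The geometry's own level has a reaction energy of -7.5 kcal/mol in electronic energy between the separate, relaxed molecules of the two sides at B3LYP-D3(BJ)/def2-SVP in the gas phase. The two single points with other basis sets yield a reaction energy of -6.7 kcal/mol in electronic energy between the separate, relaxed molecules of the two sides at B3LYP-D3(BJ)/6-31G(d)//B3LYP-D3(BJ)/def2-SVP in the gas phase and a reaction energy of -13.4 kcal/mol in electronic energy between the separate, relaxed molecules of the two sides at B3LYP-D3(BJ)/def2-TZVP//B3LYP-D3(BJ)/def2-SVP in the gas phase. The next two have a reaction energy of -1.3 kcal/mol in electronic energy between the separate, relaxed molecules of the two sides at PBE0-D3(BJ)/def2-SVP//B3LYP-D3(BJ)/def2-SVP in the gas phase and a reaction energy of -3.4 kcal/mol in electronic energy between the separate, relaxed molecules of the two sides at ωB97X-D/def2-SVP//B3LYP-D3(BJ)/def2-SVP in the gas phase. The remaining single point yields a reaction energy of -8.3 kcal/mol in electronic energy between the separate, relaxed molecules of the two sides at M06-2X/def2-TZVP//B3LYP-D3(BJ)/def2-SVP in the gas phase.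

Back to the barrier, level by level and in the same order. Beginning with the basis sets, set against B3LYP-D3(BJ)/def2-SVP, B3LYP-D3(BJ)/6-31G(d)//B3LYP-D3(BJ)/def2-SVP moves the barrier, counted from the reactant at its lowest located minimum, by 0.7 kcal/mol, which counts as about the same, both in electronic energy in the gas phase. Next in that pair, set against B3LYP-D3(BJ)/def2-SVP, B3LYP-D3(BJ)/def2-TZVP//B3LYP-D3(BJ)/def2-SVP lowers the barrier, counted from the reactant at its lowest located minimum, by 1.8 kcal/mol, both in electronic energy in the gas phase. Turning to the other functionals, set against B3LYP-D3(BJ)/def2-SVP, PBE0-D3(BJ)/def2-SVP//B3LYP-D3(BJ)/def2-SVP raises the barrier, counted from the reactant at its lowest located minimum, by 4.6 kcal/mol, both in electronic energy in the gas phase. Then, set against B3LYP-D3(BJ)/def2-SVP, ωB97X-D/def2-SVP//B3LYP-D3(BJ)/def2-SVP raises the barrier, counted from the reactant at its lowest located minimum, by 7.0 kcal/mol, both in electronic energy in the gas phase. Finally, set against B3LYP-D3(BJ)/def2-SVP, M06-2X/def2-TZVP//B3LYP-D3(BJ)/def2-SVP raises the barrier, counted from the reactant at its lowest located minimum, by 6.0 kcal/mol, both in electronic energy in the gas phase.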